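Question: for the exchange `[F-:4].C=C[CH2:1][F:5]>>C=C[CH2:1][F:4].[F-:5]`, how high is the barrier, how long are the two changing bonds at the transition state, and where along the path does that transition state lie?

The forecaster thought at once of a substitution at a saturated carbon. It pictured the incoming fluoride approaching C1 from the side opposite the departing fluorine, and it pictured the carbon passing through an arrangement with both fluorines on one axis. The forecaster reasoned that nucleophile and leaving group are the same element, so the two partial bonds should be equally long and the transition state should be central. For the barrier, the forecaster argued that the neighbouring vinyl group would overlap with the orbital along the axis and would ease the step. Against this the forecaster thought that fluoride would be a poor leaving group because its bond to carbon was thought to be strong. It reasoned further that the small anion would be stabilised by the polar medium, so the complex would give the nucleophile only a weak start. Weighing these against each other, the forecaster expected a barrier of middling height above the complex. For the lengths, the forecaster assumed an ordinary carbon-fluorine single bond and expected each partial bond to be stretched by a typical proportion of that value, the same for both.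

Now the calculation, starting from the drawn structures. F4-C1 forms and C1-F5 breaks, and nothing else in the allyl skeleton changes as drawn. To name the molecules, partner A is `[F-]`, which bears F4, and partner B is `C=CCF`, which bears C1 and F5. The bond to the leaving fluorine starts with a C1-F5 distance of 1.43 Å at the reactant end of the path. At the optimised saddle point the calculation finds an F4-C1 distance of 1.95 Å at the transition state. On this bond, the forecast of 1.85 Å for F4-C1 came out 0.10 Å too short, which counts as a hit. The other axial contact shows a C1-F5 distance of 1.95 Å. The forecast of 1.85 Å for C1-F5 came out 0.10 Å too short, which counts as a hit. The saddle point has a single imaginary frequency of 481i cm-1, and within that mode F4-C1 makes up 50% of the stretching of the two forming and breaking bonds in the imaginary mode.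

How far have the bonds come? A convention is needed here: bond orders are Wiberg bond orders in the IAO basis and charges are IAO charges, at B3LYP-D3(BJ)/ma-def2-SVP (with p functions on hydrogen). The computed structure has F4-C1 with a bond order of 0.34 at the transition state and C1-F5 with a bond order of 0.34. Measured as progress, on average the two forming and breaking bonds stand at 49% of their change in bond order. As to the place of the saddle point on the path, the blind forecast that the transition state would be central holds: the transition state is central.

The energies remain, and their convention is this: barriers are counted from the complex of the two partners; the geometries were optimised in that medium too; unless something else is named they are given in electronic energy, in a conductor-like polarizable continuum model of acetonitrile, at ωB97M-V/def2-TZVP//B3LYP-D3(BJ)/ma-def2-SVP (with p functions on hydrogen). Splitting the climb from the separated molecules into its parts, the 0.0 kcal/mol of electronic energy to distort partner A, the 29.5 kcal/mol of electronic energy to distort partner B and the electronic interaction energy of -9.2 kcal/mol between them add up to the barrier of 20.3 kcal/mol in electronic energy above the separated molecules at B3LYP-D3(BJ)/ma-def2-SVP (with p functions on hydrogen) in a conductor-like polarizable continuum model of acetonitrile. From the complex, the reference asked about, the calculation gives a barrier of 22.5 kcal/mol in electronic energy above the complex of the two partners at ωB97M-V/def2-TZVP//B3LYP-D3(BJ)/ma-def2-SVP (with p functions on hydrogen) in a conductor-like polarizable continuum model of acetonitrile. For this height, the blind forecast of 20.0 kcal/mol for the barrier in electronic energy above the complex of the two partners at ωB97M-V/def2-TZVP//B3LYP-D3(BJ)/ma-def2-SVP (with p functions on hydrogen) in a conductor-like polarizable continuum model of acetonitrile came out 2.5 kcal/mol too low.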